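`COC(=O)[C:8]#[N+:6][N-:1]C.c1coc([CH:4]=[O:2])n1`

The ring of atoms in which the bonds change has five members, C8, N6, N1, C4 and O2, and the reaction as drawn contains all of them: `COC(=O)[C:8]#[N+:6][N-:1]C.c1coc([CH:4]=[O:2])n1>>COC(=O)[C:8]1=[N:6][N:1](C)[C@H:4](c2ncco2)[O:2]1`. The step drawn here, read from left to right, is a 1,3-dipolar cycloaddition of a nitrile imine to a carbonyl group.

On the left stand two molecules. The nitrile imine `C[N-:1][N+:6]#[C:8]C(=O)OC` is the dipole: N6 carries a formal positive charge, and N1, bonded to it, carries a formal negative charge. A triple bond joins N6 to C8, the carbon end of the dipole, which bears a methyl ester group. The nitrogen end, N1, bears a methyl group. The carbonyl partner `[O:2]=[CH:4]c1ncco1` is the aldehyde of oxazole. Its carbonyl carbon is C4 and its carbonyl oxygen is O2. C4 bears a hydrogen and is attached to the oxazole ring at the carbon between that ring's oxygen and nitrogen.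

On the right stands one neutral molecule, the oxadiazoline `COC(=O)[C:8]1=[N:6][N:1](C)[C@H:4](c2ncco2)[O:2]1`. Two bonds form: C8-O2 joins the carbon end of the dipole to the carbonyl oxygen, and N1-C4 joins the nitrogen end to the carbonyl carbon. C8-N6 drops from a triple to a double bond, and O2-C4 drops to a single bond. The formal charges on N6 and N1 are gone from the drawing. C4 is now a stereocentre, drawn with one defined configuration.

Energies, geometries and harmonic frequencies alike come from B3LYP-D3(BJ)/def2-SVP, gas phase; both reaction energies are taken between the separate, relaxed molecules of the two sides, the reactant side's energy being taken off the product side's; in this class two molecules become one; each species counts as an ideal gas at 1 atm, 298.15 K. A correction of +18.4 kcal/mol leads from this step's reaction energy of -48.8 kcal/mol in electronic energy to -30.4 kcal/mol in free energy. Two molecules end as one, so free motion has turned into vibration: the entropy term alone comes to +15.3 kcal/mol; the rest of the correction, +3.1 kcal/mol, is zero-point energy and thermal enthalpy. Over all 22,021 computed steps in which two molecules become one, whatever their class, none larger than 28 non-hydrogen atoms, the median correction is +18.1 kcal/mol, four in five from +16.1 kcal/mol to +19.7 kcal/mol; a step of an unknown class can go by this: add 18.1 kcal/mol to its electronic reaction energy, give or take 2.0 kcal/mol. That margin comes from the classes counted, most of them cycloadditions, and does not hold for every class: many steps that join two molecules add only about 15 kcal/mol. Set apart as this class, 67 counted steps show a median correction of +19.0 kcal/mol, with +17.7 kcal/mol to +20.1 kcal/mol for four in five; the step told here stands inside that range. For a further step of the class: add 19.0 kcal/mol to its electronic reaction energy to obtain the one in free energy; margin 1.3 kcal/mol (how far that range reaches from its median); such a margin covers the correction alone and says nothing of how accurate either reaction energy is. This step by the coarser rule: -30.7 kcal/mol, against -30.4 kcal/mol from the calculation, a gap of 0.3 kcal/mol, inside that rule's margin of 2.0 kcal/mol. The class's rule, worked likewise: -48.8 kcal/mol plus 19.0 kcal/mol gives -29.8 kcal/mol, 0.6 kcal/mol from the computed -30.4 kcal/mol, inside the class's margin of 1.3 kcal/mol; of the two the rule by the count of molecules lands nearer.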